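Exam question: trace the step `CC(C)/[CH:6]=[S+:9]/[O-:4].[CH2:5]=[CH2:2]>>CC(C)[C@@H:6]1[S:9][O:4][CH2:2][CH2:5]1` along its path from the reactant end to the product end, and state which bonds change, where the transition state lies and how high the barrier is.

Answer. One reactant is `CC(C)/[CH:6]=[S+:9]/[O-:4]`. Its carbon C6 carries an isopropyl group and one hydrogen and is drawn with a double bond to S9. S9 bears the formal positive charge and is joined by a single bond to O4, which bears the formal negative charge. The other reactant, `[CH2:5]=[CH2:2]`, holds two methylene ends, C5 and C2, joined by a double bond. Each of C5 and C2 carries two hydrogens, and no other group sits on either of them.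

The step drawn here, read from left to right, is a 1,3-dipolar cycloaddition of a sulfine (a thiocarbonyl oxide) to an alkene.

Two bonds form, C6-C5 and O4-C2. Each joins an atom of one reactant to an atom of the other. As drawn, C5-C2 drops to a single bond and C6-S9 drops to a single bond, while S9-O4 is drawn single on both sides. The product `CC(C)[C@H:6]1[CH2:5][CH2:2][O:4][S:9]1` carries no formal charges. Its ring contains five atoms, one sulfur, one oxygen and three carbons, and the isopropyl group stays on the ring carbon next to sulfur. Read around the ring, S9 is bonded to O4, O4 to C2, C2 to C5, C5 to C6 and C6 to S9.

The path comes next, and it needs two conventions. Unless something else is named, an energy here is an electronic energy at B3LYP-D3(BJ)/def2-SVP in the gas phase, and a barrier is counted from the complex of the two partners. By bond order is meant the Wiberg bond order in the IAO basis, by charge the IAO charge.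

What do C6-C5 and O4-C2 look like at a point on the climb? 27% into the stretch of the path in which the bonds change, the electronic energy at B3LYP-D3(BJ)/def2-SVP in the gas phase stands at 11.3 kcal/mol above the complex of the two partners; C6-C5 is 2.44 Å long (bond order 0.16), O4-C2 is 2.40 Å long (0.14).

Where does the transition state lie? The transition state lies at 47% of the stretch of the path in which the bonds change. Judged by how far the bond changes have come, the transition state is early.

How high is the barrier? The calculation finds a barrier of 14.7 kcal/mol in electronic energy above the complex of the two partners at B3LYP-D3(BJ)/def2-SVP in the gas phase. Beside it stands a barrier of 22.8 kcal/mol in electronic energy above the complex of the two partners at ωB97M-V/def2-TZVP//B3LYP-D3(BJ)/def2-SVP in the gas phase.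

The path runs in one stage. Beyond the transition state, the atoms to look at are again C6, C5, O4 and C2. 96% into the stretch of the path in which the bonds change, the electronic energy at B3LYP-D3(BJ)/def2-SVP in the gas phase stands at 25.2 kcal/mol below the complex of the two partners; C6-C5 is 1.65 Å long (bond order 0.96), O4-C2 is 1.64 Å long (0.88). At 96% of that stretch the path is not yet at its end: the energy there lies 15.5 kcal/mol above the minimum at the product end of the path. The step has a reaction energy in electronic energy between the minima at the two ends of the path at B3LYP-D3(BJ)/def2-SVP in the gas phase that comes to -40.7 kcal/mol. A basis as small as def2-SVP describes oxidised sulfur poorly. With the geometries unchanged, a better level, ωB97M-V/def2-TZVP, gives this step a reaction energy of -33.8 kcal/mol.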